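Take the first drawing, `C(=C\[CH2:3][C:5]([NH:4][c:1]1cc(C2CCCC2)[nH]n1)=[O:6])/c1ccccc1`, case A. Begin at the phenyl ring. An alkene carries it to the methylene C3, and C3 is bonded to the carbonyl carbon C5, which holds O6. From C5 the path crosses C5-N4, the bond that moves. N4 holds H4 and the ring carbon C1, and C1 belongs to a pyrazole with a cyclopentyl group at its far end.

Behind both geometries and energies stands the neural network potential OrbMol v2.

The next drawing, `Cc1cc[c:11]([C:9]([NH:8][c:10]2nccn3cc(-c4ccccc4)nc32)=[O:12])cc1`, case B, starts at a methyl group on a benzene ring. Across that ring, in the para position, sits C11, and C11 is bonded to the carbonyl carbon C9, which holds O12. Here the moving bond is C9-N8. N8 holds H8 and C10, a carbon of a fused imidazopyrazine, and a phenyl group hangs from the imidazole half of that fused system.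

The last drawing, `Cc1nc(Br)s[c:17]1[C:14](=[O:18])[NH:19][c:13]1ccc(C(C)C)cc1[N:15]1CCN(c2cnccn2)CC1`, case C, starts at the bromine on a thiazole. That ring also carries a methyl group, and its carbon C17, bonded to the ring sulfur, is bonded to the carbonyl carbon C14, which holds O18. The moving bond is C14-N19. N19 holds H19 and the benzene carbon C13. The ring carbon next to C13 carries N15, a piperazine nitrogen, and the piperazine ends in a pyrazine ring at its opposite nitrogen. An isopropyl group sits para to C13.

In each the step is a rotation around the carbon-nitrogen bond in an N-aryl amide. Case A alone has a methylene on the carbonyl; cases B and C carry an aromatic ring there. How do the barriers rank across the set?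

Follow the atoms around each axis first. The side of O6 of case A is held by C1 at the outset and by H4 at the finish. C5-N4 of case A is 1.36 Å at the outset, 1.45 Å at the top and 1.37 Å at the finish. C5-C3 of case A turns as well on the way, and a turn about N4-C1 of case A comes with the motion.

Now take the amide with the methyl-bearing ring on its carbonyl. The side of O12 of case B is held by C10 at the outset and by H8 at the finish. C9-N8 of case B goes from 1.39 Å at the outset to 1.45 Å at the top and to 1.40 Å at the finish. C11-C9 of case B turns as well on the way.

The potential imitates ωB97M-V with def2-TZVPD.

Last comes the amide with the piperazine beside it. The side of O18 of case C is held by C13 at the outset and by H19 at the finish. At the outset C14-N19 of case C is 1.36 Å, at the top 1.44 Å, at the finish 1.37 Å. The distance H19···N15 of case C goes from 2.2 Å at the outset to 2.2 Å at the top and to 3.3 Å at the finish. The group joined through C17-C14 of case C turns as well, and N19-C13 of case C turns as well on the way.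

The scale is gas-phase electronic energy, from the starting minimum.

The computation finds a 7.0 kcal/mol barrier for case B, then a climb of 12.2 kcal/mol to the saddle point for case C. The path from the pyrazole amide gives a climb of 17.4 kcal/mol to the saddle point for case A.

One starting conformer of each molecule was followed.

Counted from the start, the final form of case A is 4.0 kcal/mol higher.

One saddle point was found for each molecule, and more may exist.

The end minus the start of case B is 0.1 kcal/mol, too little to call one the lower.

Ranked by rising barrier: case B, case C, case A.

The second minimum of case C sits 3.8 kcal/mol above the first.

The molecules differ in more than the groups next to the axis.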